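Which bonds have to be made and broken in `C[O:6][C:7][CH2:3]C1CCC1>>C[O:6]/[CH:7]=[CH:3]\C1CCC1`, and what stands on each side of this step?

One bond has to be made, H3-C7, and one has to be broken, H3-C3. As drawn, from left to right, this step is a 1,2-shift of hydrogen in a singlet carbene.

Take the left side first. The reactant `C[O:6][C:7][CH2:3]C1CCC1` is the carbene: C7 carries two bonds, one to O6 and one to C3, and it bears no hydrogen. O6 has a methyl group as its other partner. C3 is a methylene carbon that bears H3, a second hydrogen and a cyclobutyl group, a four-membered carbon ring joined to C3 through one ring carbon.

On the right side stands `C[O:6]/[CH:7]=[CH:3]\C1CCC1`, an enol ether. C7 now bears the former H3, and C3 is left with one hydrogen and the cyclobutyl group. C3-C7 rises to a double bond. The drawing gives that double bond the Z arrangement, with O6 and the cyclobutyl group on the same side.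

One set of geometries, optimised at B3LYP-D3(BJ)/def2-SVP, serves both levels; each reaction energy is taken between the reactant and the product, each at its lowest located minimum; all energies are electronic energies in the gas phase. At M06-2X/def2-TZVP this step's reaction energy is -41.5 kcal/mol; at ωB97M-V/def2-TZVP it is -38.9 kcal/mol; that is a shift of +2.6 kcal/mol. In this class, with 117 steps counted, the shift has a median of +2.5 kcal/mol, eight of ten from +1.8 kcal/mol to +3.1 kcal/mol; this step is among those counted and lies inside that span. As to a further step of the class, add 2.5 kcal/mol to the value at M06-2X/def2-TZVP, and the result estimates that step's reaction energy at ωB97M-V/def2-TZVP, give or take 0.7 kcal/mol (how far that span reaches from its median); such a margin covers the move from one level to the other and says nothing of the error left at the second. Worked on this step, -41.5 kcal/mol plus 2.5 kcal/mol makes -39.0 kcal/mol, where ωB97M-V/def2-TZVP gives -38.9 kcal/mol; the difference, 0.1 kcal/mol, is inside the margin.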